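Look at what sits on the reacting atoms in `C1CC1/[N:8]=[CH:4]/[CH:6]=[N+:5]=[N-:9]>>C1CC1[n:8]1[n:9][n:5][cH:6][cH:4]1`: a cyclopropyl group on the imine nitrogen N8, one hydrogen each on C4 and C6, and no substituent on the terminal diazo nitrogen N9. As drawn, from left to right, this step is a ring closure of an alpha-diazoimine to a 1,2,3-triazole. What is the molecule on the left? You have an open chain: N8 is double-bonded to C4, C4 is singly bonded to C6, and C6 carries the diazo group, with a formal positive charge on N5 and a formal negative charge on N9. And on the right? You have a neutral five-membered ring of N8, N9, N5, C6 and C4. Which bond is new? N8-N9 forms, joining the imine nitrogen to the terminal diazo nitrogen. Which bond is gone? The drawing shows none broken. Draw the ring with localised bonds, and C4-C6 rises to a double bond while N8-C4 and C6-N5 each drop to a single bond. Reaction energies are differences between the reactant and the product, each at its lowest located minimum; the two levels differ in how the energy is computed, not in the structures: the geometries are those of B3LYP-D3(BJ)/def2-SVP; the comparison is of electronic energies in the gas phase. For this step the calculation gives a reaction energy of -19.2 kcal/mol at B3LYP-D3(BJ)/def2-SVP and of -16.8 kcal/mol at B3LYP-D3(BJ)/def2-TZVP, a shift of +2.4 kcal/mol. In this class, with 92 steps counted, the shift has its median at +2.3 kcal/mol; +1.9 kcal/mol to +2.8 kcal/mol holds eight of ten; this step, one of those counted, lies inside that span. On a further step of the class, the reaction energy at B3LYP-D3(BJ)/def2-TZVP is estimated as the one at B3LYP-D3(BJ)/def2-SVP plus 2.3 kcal/mol, give or take 0.5 kcal/mol, that span's farthest reach from its median; the margin tells how well the one level can stand in for the other in this class, not how accurate either is. This step by the rule: -19.2 kcal/mol plus 2.3 kcal/mol comes to -16.9 kcal/mol; the calculation at B3LYP-D3(BJ)/def2-TZVP has -16.8 kcal/mol, 0.1 kcal/mol away, inside the margin.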